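The bonds that have to be made and broken are named by the atom labels of the reaction `[CH:3]#[N+:8][S-:2].CC[C:9](C(C)(C)C)=[O:5]>>CC[C@@:9]1(C(C)(C)C)[CH:3]=[N:8][S:2][O:5]1`. The step drawn here, read from left to right, is a 1,3-dipolar cycloaddition of a nitrile sulfide to a carbonyl group. This way round is one of two ways in which these two partners could add; calculation alone does not settle which way such partners take in an experiment. On the left stands the nitrile sulfide `[CH:3]#[N+:8][S-:2]`: C3 carries one hydrogen and a triple bond to N8, N8 bears a formal positive charge, and S2, the terminal atom on N8, bears a formal negative charge. The other partner, `CC[C:9](C(C)(C)C)=[O:5]`, is a ketone: C9 carries a double bond to O5, an ethyl group and a tert-butyl group. The product `CC[C@@:9]1(C(C)(C)C)[CH:3]=[N:8][S:2][O:5]1` is a neutral five-membered ring of C3, N8, S2, O5 and C9. Two bonds are new, C3-C9 and S2-O5. No bond is gone outright: C3-N8 drops to a double bond, and C9-O5 drops to a single bond. The formal charges on N8 and S2 are absent from the product. C9 now carries four different substituents, namely the ring atoms C3 and O5, the ethyl group and the tert-butyl group, and it is drawn as a stereocentre of one configuration. Both levels are run on one set of geometries, from B3LYP-D3(BJ)/def2-SVP; reaction energies are differences between the separate, relaxed molecules of the two sides; electronic energies in the gas phase are used throughout. This step's reaction energy reads -14.3 kcal/mol at B3LYP-D3(BJ)/def2-SVP and -15.4 kcal/mol at B3LYP-D3(BJ)/def2-TZVP: the reaction energy shifts by -1.1 kcal/mol. Over 63 counted steps of this class, the median shift is +2.9 kcal/mol and eight of ten fall between +2.2 kcal/mol and +3.5 kcal/mol; this step is not among those counted; it lies under that span. Given a further step of the class, its reaction energy at B3LYP-D3(BJ)/def2-SVP plus 2.9 kcal/mol stands for the one at B3LYP-D3(BJ)/def2-TZVP; 0.7 kcal/mol is the margin, as far as that span reaches from the median; such a margin covers the move from one level to the other and says nothing of the error left at the second. On this step: -14.3 kcal/mol plus 2.9 kcal/mol gives -11.4 kcal/mol; the value computed at B3LYP-D3(BJ)/def2-TZVP is -15.4 kcal/mol; the two values lie 4.0 kcal/mol apart, outside the margin. On the same geometries the more reliable ωB97M-V/def2-TZVP gives this step a reaction energy of -24.8 kcal/mol.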